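Which bonds have to be made and which broken in `C/[N:8]=[N+:4](\C)[N-:9]C(=O)C(F)(F)F.FC(F)[C:7]#[CH:3]>>C[N:8]1[N:4](C)[N:9](C(=O)C(F)(F)F)[C:7](C(F)F)=[CH:3]1`?

The step drawn here, read from left to right, is a 1,3-dipolar cycloaddition of an azimine to an alkyne.

Two bonds form, N8-C3 and N9-C7. No bond breaks outright: N8-N4 drops to a single bond, and C3-C7 drops from a triple to a double bond.

What does the azimine bring to these changes? It is an open chain of three nitrogen atoms, N8, N4 and N9. N8 carries a methyl group and is double-bonded to N4. N4 carries the second methyl group and a formal positive charge, and a single bond links it to N9. N9 carries a formal negative charge and the trifluoroacetyl group, so this end of the chain is bonded to a carbonyl carbon.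

What does the alkyne bring? It is a terminal alkyne, with the triple bond between C3 and C7. C3 carries a single hydrogen, and C7 carries the difluoromethyl group.

Which end meets which? N8, the end with the methyl group, bonds to C3, the carbon with the hydrogen. N9, the end with the trifluoroacetyl group, bonds to C7, the carbon with the difluoromethyl group.

What is new in the product? N8-C3 and N9-C7 close a five-membered ring, with three nitrogen atoms in a row and a double bond between C3 and C7. The formal charges are gone: N8, N4 and N9 are neutral, and each still carries its own group.

Geometries from B3LYP-D3(BJ)/def2-SVP; on them electronic energies in the gas phase, barriers from the separated molecules. This step's barrier reads 2.2 kcal/mol at B3LYP-D3(BJ)/def2-SVP and 8.6 kcal/mol at ωB97M-V/def2-TZVP, a move by +6.4 kcal/mol. The class's own record, 255 steps computed alike: a median move of +6.0 kcal/mol, eight of ten from +3.8 kcal/mol to +7.3 kcal/mol: this step lies inside that span. The barrier at B3LYP-D3(BJ)/def2-SVP with the class's median added came within 2.2 kcal/mol of the barrier at ωB97M-V/def2-TZVP in eight of ten or more of these steps: allow for as much on a next step of the class. On this step itself 2.2 kcal/mol with the median added gives 8.2 kcal/mol, 0.4 kcal/mol from the 8.6 kcal/mol at ωB97M-V/def2-TZVP: within that allowance.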